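The bonds that have to be made and broken can be read from the labelled reaction `CN(C)C(=O)[C@H:8]([CH3:9])[Se@:2](C)=[O:1]>>CN(C)C(=O)[CH:8]=[CH2:9].C[Se:2][OH:1]`. As drawn, from left to right, this step is a selenoxide syn elimination. One bond forms, H9-O1, and two bonds break, H9-C9 and C8-Se2. The reactant is a single molecule built on a chain of three carbons: a carbonyl carbon that carries the dimethylamide nitrogen, then C8, then the terminal methyl carbon C9. C8 bears one hydrogen, the carbonyl carbon, C9 and the selenium atom Se2, and it is drawn as a stereocentre. Se2 bears a methyl group and C8, and O1 is drawn doubly bonded to it; Se2 also carries a stereo mark. H9 is one of the three hydrogens on C9. The oxygen on selenium and a hydrogen on the carbon next to C8 are thus the two ends of the new bond. The dimethylamide group and the methyl group on selenium stay as drawn throughout. The step turns one molecule into two. In `[CH2:9]=[CH:8]C(=O)N(C)C`, C9-C8 rises to a double bond: C8 now bears one hydrogen, and C9 is a methylene end with two hydrogens. In `C[Se:2][OH:1]`, Se2-O1 drops to a single bond, and O1 now bears the former H9. At the saddle point, the reacting atoms H9, O1, Se2, C8 and C9 form a ring of five atoms, and the amide carbonyl group is s-cis to the forming C9-C8 double bond. Electronic energies in the gas phase, barriers from the reactant at its lowest located minimum; both levels on geometries from B3LYP-D3(BJ)/def2-SVP. This step's barrier is 19.6 kcal/mol at B3LYP/def2-SVP and 20.5 kcal/mol at B3LYP-D3(BJ)/def2-SVP: it moves by +0.9 kcal/mol. Its class, 57 steps computed alike, has a median of +0.7 kcal/mol for that change, with eight of ten from +0.1 kcal/mol to +1.3 kcal/mol: this step lies inside that span. In eight of ten or more of these steps the class's median, added to the barrier at B3LYP/def2-SVP, gave the barrier at B3LYP-D3(BJ)/def2-SVP to within 0.6 kcal/mol: on a next step of the class computed alike allow for that much. This step's own sum, 20.3 kcal/mol, misses its barrier at B3LYP-D3(BJ)/def2-SVP by 0.2 kcal/mol: within the allowance; without the median added the miss is 0.9 kcal/mol; this step is one of the 57 steps counted. This step's barrier is better taken from ωB97M-V/def2-TZVP, which on the same geometries gives 28.3 kcal/mol.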